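`CC(C)O[C:8]1=[CH:5][CH:3]=[CH:9][C@H:4]1[SiH3:1]>>CC(C)O[C:8]1([SiH3:1])[CH:5]=[CH:3][CH:9]=[CH:4]1`

`CO[C:8]1=[CH:5][CH:3]=[CH:9][C@@H:4]1[SiH3:1]>>CO[C:8]1([SiH3:1])[CH:5]=[CH:3][CH:9]=[CH:4]1`

The two reactions shown share their class: either one, taken from left to right as drawn, is a [1,5]-sigmatropic shift of a silyl group around a cyclopentadiene ring.

What stays the same in both reactions is the carbon ring with its five atoms, the silyl group, and the set of bonds that change. On the left-hand side of the isopropoxy member and of the methoxy member, the silicon atom Si1 sits on C4, a ring carbon that also carries a hydrogen. C4 is bonded to C8, and C8 carries the oxygen of the alkoxy group. On the right-hand side, C8 carries Si1 and that oxygen on one carbon, and C4 is a ring carbon with its hydrogen and no silicon. The new bond is Si1-C8. Si1-C4 breaks. C4-C9 rises to a double bond, and C5-C3 rises to a double bond. C8-C5 drops to a single bond, and C3-C9 drops to a single bond. The one group that is changed is the alkoxy group on C8: isopropoxy in the isopropoxy member, methoxy in the methoxy member. It stands directly on an atom whose bonds change, on each side. On the left-hand side that atom is one ring bond from C4, which holds Si1; on the right-hand side it is the carbon that holds Si1.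

Right-hand side less left-hand side, taken between the reactant and the product, each at its lowest located minimum: that is either member's reaction energy; the same structures, those optimised at B3LYP-D3(BJ)/def2-SVP, are used at both levels; only the level changes; the reaction energies stay electronic and in the gas phase; two reaction energies within 1.0 kcal/mol of each other are too close to call; otherwise the more negative one is named as the lower.

The reaction energies at M06-2X/def2-TZVP are 11.3 kcal/mol (the isopropoxy member) and 14.5 kcal/mol (the methoxy member): a difference of 3.2 kcal/mol, and the isopropoxy member lies lower.

At ωB97M-V/def2-TZVP the isopropoxy member shows a reaction energy of 11.0 kcal/mol, the methoxy member one of 14.1 kcal/mol; the difference comes to 3.1 kcal/mol, and the lower value belongs to the isopropoxy member.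

The methoxy member's reaction energy less the isopropoxy member's equals the energy of an exchange on paper, in which the methoxy member's reaction runs forwards and the isopropoxy member's backwards.

The shifts from M06-2X/def2-TZVP to ωB97M-V/def2-TZVP are -0.3 kcal/mol (the isopropoxy member) and -0.4 kcal/mol (the methoxy member); the difference was +3.2 kcal/mol and becomes +3.1 kcal/mol: a change of 0.1 kcal/mol.

In this class, where 132 pairs of 107 reactions are counted, one reaction energy shifts by 0.4 kcal/mol and a pair's difference by 0.3 kcal/mol (median sizes); in eight pairs out of ten the difference changes by 0.6 kcal/mol at most; ranking is possible at M06-2X/def2-TZVP for 114 pairs: at ωB97M-V/def2-TZVP the ranking comes out the same in 111, opposite in none, too close to call in 3; that count includes this pair.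

Looking ahead to the next pair of this class, take the difference at ωB97M-V/def2-TZVP to be its value at M06-2X/def2-TZVP: within 0.6 kcal/mol of that value eight times out of ten; of the 114 ranked pairs the ranking survives in 111; one reaction energy alone shifts by 0.4 kcal/mol in the median, more than the 0.3 kcal/mol of a difference but short of double; what is measured is the change of level, not the error of either level.

In this pair the difference changes by 0.1 kcal/mol, within the rule's 0.6 kcal/mol; the isopropoxy member stays the lower member, at M06-2X/def2-TZVP and at ωB97M-V/def2-TZVP.

How often such an estimate holds was counted on some computed cases of the class; for further cases it may hold less often.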